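`[OH+]=C([C:1](Cl)=[CH2:8])/[CH:7]=[CH:3]/F`

Note the groups: chlorine sits on C1, fluorine sits on C3, and the carbon joining C1 and C7 carries the protonated carbonyl oxygen. The reaction as drawn: `[OH+]=C([C:1](Cl)=[CH2:8])/[CH:7]=[CH:3]/F>>OC1=[CH:7][C@H:3](F)[CH2:8][C+:1]1Cl`. As drawn, from left to right, this step is a Nazarov cyclisation.

The reactant is a small open-chain cation, five carbons long, with the formal positive charge drawn on the oxygen, which also bears a hydrogen. The middle carbon of the chain is the carbonyl carbon, and an alkene arm stands on each side of it. One arm is the C8-C1 double bond: C1 bears the chlorine and has no hydrogen, and C8 is a bare methylene end with two hydrogens. The other arm is the C7-C3 double bond, drawn E, with one hydrogen on C7 and one on C3, where the fluorine also sits. The two ends of the chain are C8 and C3.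

In this step C8-C3 forms, joining those two ends. C8-C1 drops to a single bond, and C7-C3 drops to a single bond. Both halogens stay on their carbons, and the count of hydrogens is the same on both sides: no atom enters or leaves.

What is new in the product is a five-membered ring built from all five chain carbons. C3 is now a drawn stereocentre bearing fluorine, one hydrogen and the new bond to C8. The ring double bond joins C7 to the carbon that now holds a hydroxyl group, which makes the oxygen end an enol, and the formal positive charge is drawn on C1, beside its chlorine.

Both barriers are electronic energies in the gas phase, counted from the reactant at its lowest located minimum, on geometries from B3LYP-D3(BJ)/def2-SVP. From B3LYP/def2-SVP to B3LYP-D3(BJ)/def2-SVP this step's barrier goes from 22.8 kcal/mol to 21.7 kcal/mol: by -1.1 kcal/mol. Of its class 130 steps are computed alike: for them that move has a median of -1.5 kcal/mol, and eight of ten lie between -2.3 kcal/mol and -0.6 kcal/mol: this step lies inside that span. Add the class's median to a barrier at B3LYP/def2-SVP: in eight of ten or more of these steps the sum lay within 0.9 kcal/mol of the barrier at B3LYP-D3(BJ)/def2-SVP; on a next step of the class allow for as much. This step's own sum, 21.3 kcal/mol, misses its barrier at B3LYP-D3(BJ)/def2-SVP by 0.4 kcal/mol: within the allowance; without the median added the miss is 1.1 kcal/mol; this step is one of the 130 steps counted.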